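In `CC(=O)/[CH:7]=[N+:8](/C)[O-:9]`, C7 carries one hydrogen and an acetyl group and is joined by a double bond to N8. N8 carries a methyl group and O9, with a formal positive charge on N8 and a formal negative charge on O9. The carbonyl carbon of the acetyl group is attached directly to C7, one of the reacting atoms. In `COC(=O)[C:3]#[C:2]C(F)(F)F`, the reacting carbons C2 and C3 are the two ends of a triple bond. C2 carries the trifluoromethyl group and C3 carries the methyl ester group, whose carbonyl carbon is attached directly to C3. Neither end of the triple bond bears a hydrogen. The chain C7, N8, O9 of the nitrone has C7 at one end and O9 at the other, and these two end atoms are the ones that meet the triple bond. The pairing as drawn joins C7 to C2, the carbon with the trifluoromethyl group, and O9 to C3, the carbon with the ester group. The product of this cycloaddition is `COC(=O)[C:3]1=[C:2](C(F)(F)F)[C@H:7](C(C)=O)[N:8](C)[O:9]1`. Its five-membered ring runs through O9, C3, C2, C7 and N8, and it holds one carbon-carbon double bond, between C2 and C3. C3 now bears the ester group and O9, while C2 bears the trifluoromethyl group and C7. C7 has four different neighbours, namely hydrogen, the acetyl group, C2 and N8, which makes it a stereocentre. The product has no formal charges. At the saddle point of this one step, the reacting atoms form a ring of five atoms. How high is the barrier to reach it?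

Each number in a solvent rests on single points at the gas-phase geometries, in electronic energy at B3LYP-D3(BJ)/def2-SVP, and is set against the gas phase; the barrier is counted from the complex of the two partners; up to 0.5 kcal/mol counts as about the same. The calculation gives this cycloaddition a barrier of 13.2 kcal/mol in the gas phase. For acetonitrile, the conductor-like model lowers the barrier by 0.7 kcal/mol; SMD lowers it by 0.6 kcal/mol. For toluene, the conductor-like model lowers the barrier by 0.4 kcal/mol; SMD lowers it by 0.2 kcal/mol: both count as about the same as in the gas phase. Between the two solvents in the conductor-like model the barrier differs by 0.3 kcal/mol, which counts as about the same. By charge is meant the IAO charge. The labelled atoms are C2 and C3 of the triple bond and C7, N8 and O9 of the nitrone: C7-C2 and O9-C3 form, C7-N8 drops to a single bond, C2-C3 drops to a double bond, and N8-O9 is drawn single on both sides. The labelled atoms bear 0.19 e less charge, whatever its sign, at the transition state than at the reactant end of the path. In every 100 steps computed alike whose labelled atoms bear over 0.10 e less charge, signs aside, at the transition state, acetonitrile in the conductor-like model lowers the barrier in 31, raises it in 34 and leaves it about the same in 35: this step belongs to the 31 with the lower barrier; in SMD acetonitrile lowers this step's barrier.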